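The bonds at stake carry the atom labels of the reaction as drawn, `O=[C:3]=[CH:9]Br.CC[CH:7]=[O:1]>>CC[C@@H:7]1[C@@H:9](Br)[C:3](=O)[O:1]1`. As drawn, from left to right, this step is a [2+2] cycloaddition of a ketene with a carbonyl compound to a beta-lactone. On the left stand two molecules. One is bromoketene, `O=[C:3]=[CH:9]Br`: C3 is the central carbon of the ketene, double-bonded to C9 and to an oxygen, and C9 carries one hydrogen and a bromine. The other is propanal, `CC[CH:7]=[O:1]`: C7 is the aldehyde carbon, double-bonded to O1 and bearing one hydrogen and an ethyl group. C9-C7 and C3-O1 are the new bonds. C9-C3 drops to a single bond, and C7-O1 drops to a single bond. On the right stands one molecule, `CC[C@H:7]1[O:1][C:3](=O)[C@@H:9]1Br`, whose ring has four atoms. The ring runs through C7, C9, C3 and O1. C3 is its carbonyl carbon, C9 bears the bromine, and C7 bears the ethyl group. C7 and C9 are both stereocentres, and the drawing specifies the configuration of each. Electronic energies in the gas phase are used throughout; a reaction energy is the difference between the separate, relaxed molecules of the two sides; both levels are run on one set of geometries, from B3LYP-D3(BJ)/def2-SVP. For this step the calculation gives a reaction energy of -35.1 kcal/mol at M06-2X/def2-TZVP and of -36.5 kcal/mol at ωB97M-V/def2-TZVP: the reaction energy shifts by -1.4 kcal/mol. Over 383 counted steps of this class, the shift has a median of -1.7 kcal/mol, eight of ten from -2.2 kcal/mol to -1.2 kcal/mol; this step is among those counted and lies inside that span. With a further step of this class in hand, take 1.7 kcal/mol off its reaction energy at M06-2X/def2-TZVP to estimate the one at ωB97M-V/def2-TZVP, usually to within 0.5 kcal/mol, as far as that span reaches from the median; what the margin covers is the shift's spread among the counted steps, not the error of either level. Applied to this step, the rule turns -35.1 kcal/mol into -36.8 kcal/mol (less 1.7 kcal/mol); the calculation at ωB97M-V/def2-TZVP has -36.5 kcal/mol, a gap of 0.3 kcal/mol, inside the margin.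

How often such an estimate holds was counted on some computed cases of the class; for further cases it may hold less often.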